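How high is the barrier of this step, and what does each further level of theory do to that number on unchanged geometries?

The reactant, `c1ccc(C/[CH:3]=[CH:7]/[CH2:2][B:6]2OCCO2)cc1`, carries boron B6 on the methylene carbon C2. B6 belongs to a ring of five atoms, closed by two oxygens and two carbons. C2 is bonded to C7, C7 is double-bonded to C3, and C3 bears a benzyl group. The product, `c1ccc(C[C@@H:3]([CH:7]=[CH2:2])[B:6]2OCCO2)cc1`, keeps the same ring, with B6 now on C3. In the product, C3 carries four different substituents: a hydrogen, the benzyl group, B6 and C7. Reading the two drawings side by side, B6-C3 forms and B6-C2 breaks. C2-C7 rises to a double bond and C7-C3 drops to a single bond. B6 thus ends on the other terminus of the chain C2, C7, C3, and no atom leaves the molecule.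

As drawn, from left to right, this step is a 1,3-borotropic shift of an allylboron compound.

The saddle point and the minima on both sides were optimised at B3LYP-D3(BJ)/def2-SVP in the gas phase. Every other level here is a single point on those geometries: M06-2X/def2-TZVP, ωB97M-V/def2-TZVP and ωB97X-D/def2-TZVP. What does going to each of these three levels do to the barrier? What height does each one assign? And what energy separates the two sides of the step? Energies are given in electronic energy at B3LYP-D3(BJ)/def2-SVP in the gas phase, unless something else is named, and a barrier is counted from the reactant at its lowest located minimum.

The shifts come first. One level at a time, going from B3LYP-D3(BJ)/def2-SVP to M06-2X/def2-TZVP//B3LYP-D3(BJ)/def2-SVP, in electronic energy in the gas phase, lowers the barrier, counted from the reactant at its lowest located minimum, by 3.5 kcal/mol. The second single point brings its own figure: going from B3LYP-D3(BJ)/def2-SVP to ωB97M-V/def2-TZVP//B3LYP-D3(BJ)/def2-SVP, in electronic energy in the gas phase, lowers the barrier, counted from the reactant at its lowest located minimum, by 1.6 kcal/mol. For the third single point, going from B3LYP-D3(BJ)/def2-SVP to ωB97X-D/def2-TZVP//B3LYP-D3(BJ)/def2-SVP, in electronic energy in the gas phase, moves the barrier, counted from the reactant at its lowest located minimum, by 0.7 kcal/mol, which counts as about the same.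

The heights themselves come next, in the same order of levels. With the saddle point and the minima on both sides kept as optimised at B3LYP-D3(BJ)/def2-SVP, the barrier in electronic energy above the reactant at its lowest located minimum in the gas phase comes to 40.5 kcal/mol at B3LYP-D3(BJ)/def2-SVP, 37.1 kcal/mol at M06-2X/def2-TZVP, 38.9 kcal/mol at ωB97M-V/def2-TZVP and 39.8 kcal/mol at ωB97X-D/def2-TZVP.

What remains is the energy between the two sides of the step, the molecule with boron on C2 and the molecule with boron on C3. The step has a reaction energy in electronic energy between the separate, relaxed molecules of the two sides at B3LYP-D3(BJ)/def2-SVP in the gas phase that comes to 1.6 kcal/mol. The first single point assigns it a reaction energy in electronic energy between the separate, relaxed molecules of the two sides at M06-2X/def2-TZVP//B3LYP-D3(BJ)/def2-SVP in the gas phase that comes to 1.1 kcal/mol. The second single point assigns it a reaction energy in electronic energy between the separate, relaxed molecules of the two sides at ωB97M-V/def2-TZVP//B3LYP-D3(BJ)/def2-SVP in the gas phase that comes to 0.8 kcal/mol. The third closes the set with a reaction energy in electronic energy between the separate, relaxed molecules of the two sides at ωB97X-D/def2-TZVP//B3LYP-D3(BJ)/def2-SVP in the gas phase that comes to 1.2 kcal/mol.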